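Start with the bonds in `C[N+:2]([CH-:9][C:6](OC(F)(F)F)=[CH2:7])=[CH2:1]>>C[N:2]1[CH:9]=[C:6](OC(F)(F)F)[CH2:7][CH2:1]1`: C1-C7 has to form, and no bond is drawn as breaking. The drawing asks for shifts of order as well: N2-C1 drops to a single bond, C6-C7 drops to a single bond, and C9-C6 rises to a double bond. As drawn, from left to right, this step is a 1,5-electrocyclisation of a C-vinyl azomethine ylide.

What sits on the reacting atoms? C1 and C7 are both methylene ends with two hydrogens each; C1 is double-bonded to N2, and C7 is double-bonded to C6. Between them runs an open chain: N2 bears a methyl group and a formal positive charge, C9 bears one hydrogen and a formal negative charge, and C6 carries the trifluoromethoxy group. The product is a five-membered ring with no formal charge.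

What has to be known before anything can be said about this closure? A sceptic wants the distance at the saddle point, the state of each bond there, and only then the energy. How close do the two methylene ends come? The optimised structure has a C1-C7 distance of 2.43 Å at the transition state, against a C1-C7 distance of 1.54 Å at the product end of the path.

A distance needs a companion measure of bonding: by bond order is meant the Wiberg bond order in the IAO basis, by charge the IAO charge, at B3LYP-D3(BJ)/def2-SVP. How far has the new bond come? The calculation has C1-C7 with a bond order of 0.43 at the transition state, and C1-C7 has covered 33% of the way to its product bond order. And what of the bonds that shift in order? Computed for the same point are C9-C6 with a bond order of 1.47, N2-C1 with a bond order of 1.32 and C6-C7 with a bond order of 1.41.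

Does either methylene end change in charge on the way to that point? C1 carries a charge of -0.32 e on C1 at the reactant end of the path, and then a charge of -0.23 e on C1 at the transition state. C7 carries a charge of -0.38 e on C7 at the reactant end of the path, and then a charge of -0.37 e on C7 at the transition state.

Where does the saddle point lie between reactant and product? The transition state is early. Does the path pause anywhere on the way? The path has a single stage.

The energies remain, and they need a convention: barriers are counted from the minimum at the reactant end of the path; unless something else is named they are given in electronic energy, in the gas phase, at ωB97M-V/def2-TZVP//B3LYP-D3(BJ)/def2-SVP. How high is the climb to the saddle point? The calculation gives a 10.1 kcal/mol barrier in electronic energy above the minimum at the reactant end of the path at ωB97M-V/def2-TZVP//B3LYP-D3(BJ)/def2-SVP in the gas phase. Where does the step end? In the computed profile, the closed ring comes with a -41.4 kcal/mol reaction energy in electronic energy between the minima at the two ends of the path at ωB97M-V/def2-TZVP//B3LYP-D3(BJ)/def2-SVP in the gas phase.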